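`C[N+:2](C)([C@@H:3](c1ccccc1Cl)[CH:1]=[CH2:4])[O-:7]>>C[N:2](C)[O:7][CH2:4]/[CH:1]=[CH:3]/c1ccccc1Cl`

`CC[C@H:3]([CH:1]=[CH2:4])[N+:2](C)(C)[O-:7]>>CC/[CH:3]=[CH:1]/[CH2:4][O:7][N:2](C)C`

The two reactions drawn here belong to one class: read from left to right, each is a [2,3]-Meisenheimer rearrangement of an allylic amine oxide.

The single change between the two structures is the group on C3: the 2-chlorophenyl member carries a benzene ring there, with chlorine on the ring carbon next to the one bonded to C3, and the ethyl member carries a two-carbon chain. In each reactant, N2 bears a formal positive charge and four substituents: two methyl groups, the oxygen O7 with its formal negative charge, and C3. Besides the varied group, C3 holds one hydrogen and C1, and C1 is doubly bonded to the terminal methylene carbon C4. In both reactions, the C4-O7 bond forms and the C3-N2 bond breaks. C1-C3 rises to a double bond, and C4-C1 drops to a single bond. The varied group therefore stands directly on a reacting atom, C3, which loses its bond to N2 and keeps the group in the product. Each product is an uncharged open chain: N2, still with its two methyl groups, is bonded to O7, O7 to C4, and C4 to C1. The double bond between C1 and C3 is drawn trans.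

Gaps of 1.0 kcal/mol or less are left uncalled; the barriers are given in electronic energy, in the gas phase; one set of geometries, from B3LYP-D3(BJ)/def2-SVP, serves both levels; the two barriers have the same kind of zero: the reactant at its lowest located minimum.

The 2-chlorophenyl member comes to a barrier of 7.0 kcal/mol at B3LYP-D3(BJ)/def2-SVP, the ethyl member to one of 10.6 kcal/mol; the 2-chlorophenyl member's is the lower by 3.6 kcal/mol.

At ωB97M-V/def2-TZVP the calculation gives 15.9 kcal/mol for the 2-chlorophenyl member and 21.1 kcal/mol for the ethyl member: the two lie 5.2 kcal/mol apart, and the 2-chlorophenyl member has the lower barrier.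

Between B3LYP-D3(BJ)/def2-SVP and ωB97M-V/def2-TZVP the two barriers move by +8.9 kcal/mol (the 2-chlorophenyl member) and +10.5 kcal/mol (the ethyl member); the gap, the ethyl member's barrier less the 2-chlorophenyl member's, goes from +3.6 kcal/mol to +5.2 kcal/mol: a move of 1.6 kcal/mol.

For the 196 pairs counted in this class, which 103 reactions make up, the same change of level moves a barrier by 10.5 kcal/mol in the median and a pair's gap by 1.1 kcal/mol, sizes without sign; eight of ten gaps move by 2.6 kcal/mol or less; 110 of the pairs have a gap that is called at B3LYP-D3(BJ)/def2-SVP: at ωB97M-V/def2-TZVP the order is kept in 96 of these, turned round in none and too close to call in 14; the class's count takes in this pair too.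

Should a further pair of this class come up, what the gap is at B3LYP-D3(BJ)/def2-SVP serves as the estimate at ωB97M-V/def2-TZVP, and eight of ten stay within 2.6 kcal/mol of that; against a gap's 1.1 kcal/mol, a barrier's own median move is 10.5 kcal/mol: twice as much or more; these numbers leave aside how near either level comes to the truth.

The gap of this pair moves by 1.6 kcal/mol, which lies within the 2.6 kcal/mol that covers eight cases of ten; and the order stands: the lower barrier is the 2-chlorophenyl member's at B3LYP-D3(BJ)/def2-SVP and at ωB97M-V/def2-TZVP.

How often such an estimate holds was counted on some computed cases of the class; for further cases it may hold less often.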